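`C[Si](C)(C)[C:9]1=[C:8](C)[CH2:4][O:6][C:5](=O)[CH2:2]1`

Notes to self: follow this one step from the drawing before touching any energy.

Read the groups first. C9 carries the trimethylsilyl group and C8 carries a methyl group, and these two carbons share the ring double bond. C4 is a methylene carbon next to C8, and C2 is a methylene carbon next to C9. C4 is bonded to the ring oxygen O6. C2 is bonded to the carbonyl carbon C5, and C5 is bonded to O6, so the ring holds six atoms. The carbonyl oxygen on C5 stands outside the ring. Neither substituent stands on an atom of the two ring bonds that break.

The step as drawn: `C[Si](C)(C)[C:9]1=[C:8](C)[CH2:4][O:6][C:5](=O)[CH2:2]1>>C[Si](C)(C)[C:9]([C:8](C)=[CH2:4])=[CH2:2].O=[C:5]=[O:6]`.

As drawn, from left to right, this step is a retro-hetero-Diels-Alder loss of carbon dioxide from a 3,6-dihydro-2-pyranone to a diene.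

On the right, the trimethylsilyl group is still on C9 and the methyl group is still on C8. The carbon dioxide holds C5, O6 and the old carbonyl oxygen.

Now the bookkeeping. C2-C5 and C4-O6 break. C2-C9, C8-C4 and O6-C5 each rise to a double bond, and C9-C8 drops to a single bond. That is the whole list to keep track of.

Next, what a forecaster would make of these structures. From the drawing one would expect a single transition state and one concerted stage with no intermediate. The forecaster reasoned that the allylic carbon-oxygen bond C4-O6 would be the weaker of the two and would stretch first. C2-C5, the bond next to the carbonyl, should lag within the same stage. The forecaster assumed that the trimethylsilyl and methyl groups would leave that ordering alone. It reasoned that both ring bonds would have to be largely broken before the diene and carbon dioxide were gained. The forecaster concluded that the transition state should lie late and that the electronic barrier should be demanding.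

Two things to settle on the way along the path: where does the saddle point lie, and what is the sequence of the breaking bonds?

The level is B3LYP-D3(BJ)/def2-SVP in the gas phase and the energies are given in electronic energy, unless something else is named; a barrier is counted from the minimum at the reactant end of the path. Bond orders are Wiberg bond orders in the IAO basis.

What to look at in the molecule is the pair of ring bonds on the list of breaking bonds, each with its length and its bond order. 2% into the stretch of the path in which the bonds change, the electronic energy at B3LYP-D3(BJ)/def2-SVP in the gas phase stands at 14.7 kcal/mol above the minimum at the reactant end of the path; C2-C5 is 1.52 Å long (bond order 0.94), C4-O6 is 1.61 Å long (0.84).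

Now the overall shape of the path. The blind forecast that the path would run in one stage holds: the path runs in one stage.

Where is the top of the climb? The transition state lies at 51% of the stretch of the path in which the bonds change. The blind forecast that the transition state would be late does not hold: judged by how far the bond changes have come, the transition state is central.

How high is that saddle point? The climb to it comes out as a 40.3 kcal/mol barrier in electronic energy above the minimum at the reactant end of the path at B3LYP-D3(BJ)/def2-SVP in the gas phase. Beside it stands a 46.6 kcal/mol barrier in electronic energy above the minimum at the reactant end of the path at ωB97M-V/def2-TZVP//B3LYP-D3(BJ)/def2-SVP in the gas phase. The blind forecast of 41.0 kcal/mol for the barrier in electronic energy above the minimum at the reactant end of the path at B3LYP-D3(BJ)/def2-SVP in the gas phase was 0.7 kcal/mol too high, which counts as a hit.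

Then the two breaking bonds, each taken on its own. C4-O6 is half changed at 39% of the stretch of the path in which the bonds change. C2-C5 is half changed at 62% of that stretch. C4-O6 is further along than C2-C5 at the transition state. As for the sequence, the blind forecast that C4-O6 would change before C2-C5 along the path holds: along the path C4-O6 changes before C2-C5.

Past the saddle point, look at the same two ring bonds again, and at the energy that goes with them. 97% into the stretch of the path in which the bonds change, the electronic energy at B3LYP-D3(BJ)/def2-SVP in the gas phase stands at 19.4 kcal/mol above the minimum at the reactant end of the path; C2-C5 is 2.31 Å long (bond order 0.10), C4-O6 is 2.52 Å long (0.02).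

The point at 97% of that stretch is not the path's end: its energy stands 19.9 kcal/mol above the minimum at the product end of the path. The calculation gives a reaction energy in electronic energy between the minima at the two ends of the path at B3LYP-D3(BJ)/def2-SVP in the gas phase that comes to -0.5 kcal/mol.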